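Question: for the step `C[N@@H+:1](c1cccc(Cl)c1)[BH3-:9].O=[C:7]=[O:5]>>C[N:1](c1cccc(Cl)c1)[BH2:9].O=[CH:7][OH:5]`, how high is the barrier at each of four levels of theory, and how far does the number differ from level to level?

Two bonds must form, H1-O5 and H9-C7, and two must break, H1-N1 and B9-H9. The step drawn here, read from left to right, is a transfer of two hydrogens from an amine borane to carbon dioxide. On the left, N1 carries a methyl group, a chlorinated benzene ring, H1 and B9, while B9 carries H9 and two further hydrogens. As drawn, N1 bears a formal positive charge and B9 a formal negative charge; both atoms are neutral on the right, and they are still bonded to each other there. In carbon dioxide, C7 is double-bonded to O5 and to a second oxygen. H9 moves from boron to C7, and H1 moves from nitrogen to O5. C7-O5 drops to a single bond, while the other carbon-oxygen bond stays double.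

The saddle point and the minima on both sides were optimised at B3LYP-D3(BJ)/def2-SVP, and every other level named below is a single point on those geometries. Three questions are open. What does each change of level do to the barrier? How high is the barrier at each level? What is the balance between the two sides of the equation?

For the energies, here the level is B3LYP-D3(BJ)/def2-SVP in the gas phase, energies are told in electronic energy and a barrier is measured from the separated molecules, save where something else is named. Starting with the dispersion term, at B3LYP-D3(BJ)/def2-SVP, in electronic energy, the D3(BJ) dispersion term lowers the barrier, counted from the separated molecules, by 4.3 kcal/mol. Next comes the basis set: in electronic energy in the gas phase, the change from B3LYP-D3(BJ)/def2-SVP to B3LYP-D3(BJ)/def2-TZVP//B3LYP-D3(BJ)/def2-SVP raises the barrier, counted from the separated molecules, by 4.6 kcal/mol. The third change replaces the functional as well as the basis set: in electronic energy in the gas phase, the change from B3LYP-D3(BJ)/def2-SVP to PBE0-D3(BJ)/def2-TZVP//B3LYP-D3(BJ)/def2-SVP raises the barrier, counted from the separated molecules, by 2.4 kcal/mol.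

How high, then, does the saddle point stand at each level? On the geometries optimised at B3LYP-D3(BJ)/def2-SVP, the saddle point's and those of the minima on both sides, the barrier in electronic energy above the separated molecules in the gas phase comes to 15.3 kcal/mol at B3LYP-D3(BJ)/def2-SVP, 19.6 kcal/mol at B3LYP/def2-SVP, 19.9 kcal/mol at B3LYP-D3(BJ)/def2-TZVP and 17.7 kcal/mol at PBE0-D3(BJ)/def2-TZVP.

Now the balance of the step, taken in the same order of levels. The calculation arrives at a -3.0 kcal/mol reaction energy at B3LYP-D3(BJ)/def2-SVP in the gas phase, in electronic energy, between the separate, relaxed molecules of the two sides. Next stands a -4.5 kcal/mol reaction energy at B3LYP/def2-SVP//B3LYP-D3(BJ)/def2-SVP in the gas phase, in electronic energy, between the separate, relaxed molecules of the two sides. The remaining two levels give a -1.8 kcal/mol reaction energy at B3LYP-D3(BJ)/def2-TZVP//B3LYP-D3(BJ)/def2-SVP in the gas phase, in electronic energy, between the separate, relaxed molecules of the two sides and a -1.7 kcal/mol reaction energy at PBE0-D3(BJ)/def2-TZVP//B3LYP-D3(BJ)/def2-SVP in the gas phase, in electronic energy, between the separate, relaxed molecules of the two sides.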